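`COC(OC)/C(C)=[C:4]1\[CH2:7][C:6](=O)[O:2]1`

Note to self: read the drawing first. C4 is a ring carbon with an exocyclic double bond to a carbon that carries a methyl group and a dimethoxymethyl group. C7 is the ring methylene next to C4. C6 is the carbonyl carbon, and O2 is the ring oxygen between C6 and C4. The lactone ring has four atoms.

The step as drawn: `COC(OC)/C(C)=[C:4]1\[CH2:7][C:6](=O)[O:2]1>>COC(OC)C(C)=[C:4]=[CH2:7].O=[C:6]=[O:2]`. As drawn, from left to right, this step is a loss of carbon dioxide from a 4-alkylidene beta-lactone to an allene. Two bonds break, C7-C6 and O2-C4. C7-C4 rises to a double bond in the allene, and C6-O2 rises to a double bond in carbon dioxide.

What would one expect from the structures alone? The forecaster reasoned that O2-C4 would lengthen first. It reasoned that this would put positive character on C4, a vinylic carbon that it mistook for an allyl-like one, with O2 keeping a carboxylate-like charge. The forecaster argued that breaking C7-C6 first would put negative character on a poorly stabilised methylene carbon. It expected one continuous motion through a single saddle, with no detectable intermediate. The forecaster expected a central transition state, reached with the ring bonds only partly broken. The forecaster judged that the step would be thermally accessible but not fast at room temperature. It also guessed a figure for the barrier.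

Now the calculation. One convention for the rest: unless something else is named, an energy here is an electronic energy at B3LYP-D3(BJ)/def2-SVP in the gas phase, and a barrier is counted from the minimum at the reactant end of the path. Likewise, by bond order is meant the Wiberg bond order in the IAO basis, by charge the IAO charge.

The bonds to watch are C7-C6 and O2-C4: at 25% of the stretch of the path in which the bonds change the electronic energy at B3LYP-D3(BJ)/def2-SVP in the gas phase is 29.8 kcal/mol above the minimum at the reactant end of the path, with C7-C6 at 1.55 Å (bond order 0.89), O2-C4 at 1.88 Å (0.67).

Where does the transition state lie? The transition state comes at 57% of the stretch of the path in which the bonds change. As to its place, the blind forecast that the transition state would be central does not hold: judged by how far the bond changes have come, the transition state is late.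

How high is it? The calculation gives a barrier of 50.9 kcal/mol in electronic energy above the minimum at the reactant end of the path at ωB97M-V/def2-TZVP//B3LYP-D3(BJ)/def2-SVP in the gas phase. The path itself has a barrier of 46.8 kcal/mol in electronic energy above the minimum at the reactant end of the path at B3LYP-D3(BJ)/def2-SVP in the gas phase. The blind forecast of 33.0 kcal/mol for the barrier in electronic energy above the minimum at the reactant end of the path at B3LYP-D3(BJ)/def2-SVP in the gas phase was 13.8 kcal/mol too low.

In which order do O2-C4 and C7-C6 change? The blind forecast that O2-C4 would change before C7-C6 along the path holds: along the path O2-C4 changes before C7-C6. O2-C4 reaches half of its change at 39% of the stretch of the path in which the bonds change, and C7-C6 reaches half of its change at 63% of that stretch. O2-C4 is further along than C7-C6 at the transition state. The shape of the path comes next: the blind forecast that the path would run in one stage holds: along the path the bonds change in one stage.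

Then C7-C6 and O2-C4 again: at 99% of the stretch of the path in which the bonds change the electronic energy at B3LYP-D3(BJ)/def2-SVP in the gas phase is 22.5 kcal/mol above the minimum at the reactant end of the path, with C7-C6 at 2.26 Å (bond order 0.09), O2-C4 at 2.46 Å (0.02). At 99% of that stretch the path is not yet at its end: the energy there lies 22.8 kcal/mol above the minimum at the product end of the path. The step has a reaction energy in electronic energy between the minima at the two ends of the path at B3LYP-D3(BJ)/def2-SVP in the gas phase that comes to -0.3 kcal/mol.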